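In the labelled drawing `C[C:6](C)([O:8][c:9]1[cH:2][c:7]2C[C@H](OC([c:10]2c(O)c1C=O)=O)C)[CH:1]=[CH2:3]>>[C:6](=[CH:1][CH2:3][C@@H:2]1[C:9](C(=C([C:10]2C(O[C@@H](C[C:7]=21)C)=O)O)C=O)=[O:8])(C)C`, the ether oxygen O8 links the ring carbon C9 to C6. C6 carries two methyl groups and a vinyl group made up of C1 and the terminal methylene carbon C3. One ring neighbour of C9 is C2, which bears a hydrogen; the other bears the aldehyde group. C2 is joined to C7, which holds the methylene group of the lactone ring. C10, the ring neighbour of C7, holds the lactone carbonyl group and stands next to the carbon with the hydroxyl group.

This is the Claisen rearrangement of an allyl aryl ether.

Two bonds are drawn as changing partners: C3-C2 forms and C6-O8 breaks. The hydrogen on C2 stays in place in the product, where C2 is a saturated ring carbon. The remaining drawn bonds shift as well. O8-C9 becomes double, and C1-C6 becomes double. C3-C1 turns into a single bond. In the ring, C9-C2 and C2-C7 drop to single bonds, while C7-C10 turns into a double bond.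

Several questions are open at this stage. How long are the forming and breaking bonds at the transition state? How far has each of the drawn bonds changed there? How large is the barrier, and where does the step finish?

The two reference lengths are a C6-O8 distance of 1.46 Å at the path's start and a C3-C2 distance of 1.57 Å at the end of the path. The saddle point shows lengths of 2.23 Å for C3-C2 and 2.21 Å for C6-O8 at the transition state. On the question of how far each bond has changed there, bond orders are Wiberg's, by GFN2-xTB. The bond being made and the bond being broken stand at a C3-C2 bond order of 0.29 in the transition structure and a C6-O8 bond order of 0.20. Within the three-carbon unit, the saddle point has a C3-C1 bond order of 1.52 and a C1-C6 bond order of 1.38. Within the ring, it has a C9-C2 bond order of 1.15, a C2-C7 bond order of 1.33 and a C7-C10 bond order of 1.41. The carbon-oxygen bond at C9 shows an O8-C9 bond order of 1.52.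

These values describe one picture, and they give no account of how the bonds change in time. With a single case and no partner for comparison, the calculation also leaves open what the two methyl groups on C6 or the aldehyde group contribute.

The energies remain. Values are gas-phase electronic energy, counted from the starting minimum, except where stated. The source of both energies and geometries is OrbMol v2, which is a neural network potential. The calculation shows a barrier of 32.4 kcal/mol. For the step as a whole, it finds a 7.1 kcal/mol reaction energy, from the first minimum to the last. One starting conformer stands behind the barrier. The potential aims to copy ωB97M-V/def2-TZVPD. A fit to DFT on related steps lowered the energy of the saddle point by three tenths of a kcal/mol.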